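In `[CH:1]#[N+:7][O-:9]` the carbon C1 carries one hydrogen and is joined through N7 to the terminal oxygen O9, with formal charges on N7 and O9. In `[CH2:6]=[C:5](SC)C(=O)OC` the alkene carbon C5 bears both the methyl ester group and the methylthio group, while C6 is an unsubstituted methylene end. Two bonds form, C1-C5 and O9-C6, and the product `COC(=O)[C@@:5]1(SC)[CH:1]=[N:7][O:9][CH2:6]1` is a ring of five atoms in which C5 has four non-hydrogen neighbours.

The forecaster reasoned that the ester group makes the alkene a good electrophilic partner, and that the methylthio group acts as a donor on the same double bond. It reasoned that the two groups packed around C5 should cost something at the saddle point. The forecaster expected the reaction energy to be strongly negative, since two pi bonds would be traded for two sigma bonds. It thought that the lost conjugation of the alkene with the ester group would take away part of that release.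

To put heights on this step a convention is needed: the level is ωB97M-V/def2-TZVP//B3LYP-D3(BJ)/def2-SVP in the gas phase and the energies are given in electronic energy, unless something else is named; a barrier is counted from the separated molecules. The saddle point, with the ester carbonyl group s-cis to the reacting double bond, stands at a barrier of 16.4 kcal/mol in electronic energy above the separated molecules at ωB97M-V/def2-TZVP//B3LYP-D3(BJ)/def2-SVP in the gas phase. The blind forecast of 13.0 kcal/mol for the barrier in electronic energy above the separated molecules at ωB97M-V/def2-TZVP//B3LYP-D3(BJ)/def2-SVP in the gas phase lies 3.4 kcal/mol under the calculated value. For the product side, the blind forecast of -41.0 kcal/mol for the reaction energy in electronic energy between the separate, relaxed molecules of the two sides at ωB97M-V/def2-TZVP//B3LYP-D3(BJ)/def2-SVP in the gas phase lies 3.6 kcal/mol over the calculated value.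

The same saddle point can be quoted in other kinds of energy. With the vibrational ground level included, going from electronic energy to electronic energy with zero-point energy at B3LYP-D3(BJ)/def2-SVP in the gas phase raises the barrier, counted from the separated molecules, by 1.2 kcal/mol. The enthalpy of activation is the difference in enthalpy between the saddle point and the starting molecules, that is, the electronic energy plus zero-point and thermal terms. For this step, going from electronic energy to enthalpy at B3LYP-D3(BJ)/def2-SVP in the gas phase moves the barrier, counted from the separated molecules, by 0.3 kcal/mol, which counts as about the same. Next in the series the calculation has a barrier of 28.8 kcal/mol in free energy (harmonic, 1 atm) above the separated molecules at ωB97M-V/def2-TZVP//B3LYP-D3(BJ)/def2-SVP in the gas phase. Treating the low modes differently yields a barrier of 29.1 kcal/mol in free energy (low modes after Grimme, 1 atm) above the separated molecules at ωB97M-V/def2-TZVP//B3LYP-D3(BJ)/def2-SVP in the gas phase. A change of standard state leads to a barrier of 27.2 kcal/mol in free energy (low modes after Grimme, 1 M) above the separated molecules at ωB97M-V/def2-TZVP//B3LYP-D3(BJ)/def2-SVP in the gas phase.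

The level of theory is the remaining variable: keeping the structures of the saddle point and of the minima on both sides as B3LYP-D3(BJ)/def2-SVP gave them, the barrier in electronic energy above the separated molecules in the gas phase is 12.2 kcal/mol at B3LYP-D3(BJ)/def2-SVP, 17.4 kcal/mol at B3LYP/6-31G(d), 15.1 kcal/mol at B3LYP-D3(BJ)/def2-TZVP, 19.3 kcal/mol at ωB97X-D/def2-TZVP and 16.4 kcal/mol at ωB97M-V/def2-TZVP. Against the level of the geometry itself, going from B3LYP-D3(BJ)/def2-SVP to B3LYP-D3(BJ)/def2-TZVP//B3LYP-D3(BJ)/def2-SVP, in electronic energy in the gas phase, raises the barrier, counted from the separated molecules, by 2.8 kcal/mol. Likewise, going from B3LYP-D3(BJ)/def2-SVP to B3LYP/6-31G(d)//B3LYP-D3(BJ)/def2-SVP, in electronic energy in the gas phase, raises the barrier, counted from the separated molecules, by 5.2 kcal/mol. Finally, going from B3LYP-D3(BJ)/def2-SVP to ωB97X-D/def2-TZVP//B3LYP-D3(BJ)/def2-SVP, in electronic energy in the gas phase, raises the barrier, counted from the separated molecules, by 7.1 kcal/mol.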